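On the board we have `COCO[C:9](=[O:1])[N:8](C)[SiH3:4]>>COCO/[C:9]([O:1][SiH3:4])=[N:8]\C`. The forecaster pictured the silyl group sliding from N8 to O1 across a ring made of Si4, N8, C9 and O1. The step drawn here, read from left to right, is a 1,3-shift of a silyl group from nitrogen to oxygen.

Let us go through the two sides slowly. On the left, Si4 is bonded to N8, N8 also carries a methyl group, and C9 has a double bond to O1 and a single bond to the oxygen of the methoxymethoxy chain. On the right, Si4 is bonded to O1 and C9 has a double bond to N8. So Si4-O1 forms and Si4-N8 breaks, while N8-C9 rises to a double bond and C9-O1 drops to a single bond.

The forecaster pictured silicon as five-coordinate at the transition state, and mistakenly put N8 and O1 in the two apical positions, though in so small a ring at most one of them can be apical. It reasoned that silicon should accept that extra partner easily. The forecaster argued that forcing this geometry inside the ring should still carry a real cost. It expected the oxygen on C9 to donate into the carbonyl system and to offset part of that cost. The forecaster inferred a single value for the barrier from these opposing effects. It reasoned that bond making and bond breaking should run in a concerted, nearly synchronous way around a symmetric-looking ring. The forecaster concluded that the transition state would be central, with both partial bonds stretched by roughly the same fraction. It guessed one length for each of the two partial bonds on that footing.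

Now we turn to the calculation, taking the energy, then the two partial bonds, then the look of the saddle point. Before any energy goes on the board, we agree on how we count: energies are given in electronic energy at ωB97M-V/def2-TZVP//B3LYP-D3(BJ)/def2-SVP in the gas phase, unless something else is named, and a barrier is counted from the minimum at the reactant end of the path. For the step as a whole we write down a reaction energy in electronic energy between the minima at the two ends of the path at ωB97M-V/def2-TZVP//B3LYP-D3(BJ)/def2-SVP in the gas phase that comes to 11.8 kcal/mol. For the climb itself the computed value is a barrier of 17.4 kcal/mol in electronic energy above the minimum at the reactant end of the path at ωB97M-V/def2-TZVP//B3LYP-D3(BJ)/def2-SVP in the gas phase. The blind forecast of 23.0 kcal/mol for the barrier in electronic energy above the minimum at the reactant end of the path at ωB97M-V/def2-TZVP//B3LYP-D3(BJ)/def2-SVP in the gas phase came out 5.6 kcal/mol too high.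

Take the nitrogen side. The optimised reactant has Si4-N8 measuring 1.78 Å at the reactant end of the path. The saddle point itself has Si4-N8 measuring 2.02 Å at the transition state. The forecast of 2.05 Å for Si4-N8 came out 0.03 Å too long, which counts as a hit.

We take the oxygen side from the other end of the board. The product has Si4-O1 measuring 1.72 Å at the product end of the path. At the saddle point we find Si4-O1 measuring 1.93 Å at the transition state. The forecast of 1.95 Å for Si4-O1 came out 0.02 Å too long, which counts as a hit.

Lengths alone leave us short of a yardstick for the bonds, so we fix one: by bond order is meant the Wiberg bond order in the IAO basis, by charge the IAO charge, at B3LYP-D3(BJ)/def2-SVP. The saddle point carries Si4-O1 with a bond order of 0.45 at the transition state and Si4-N8 with a bond order of 0.46. Around C9 the same structure has N8-C9 with a bond order of 1.48 and C9-O1 with a bond order of 1.23.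

Next we put up the charges on the three atoms that trade partners. The reactant has 0.76 e on Si4 at the reactant end of the path, -0.45 e on N8 and -0.52 e on O1. The saddle point has 0.80 e on Si4 at the transition state, -0.38 e on N8 and -0.57 e on O1.

That leaves the question of where the saddle point lies along the path. Si4-O1 stands at 61% of its change in bond order, and Si4-N8 stands at 49% of its change in bond order. On average the two forming and breaking bonds stand at 55% of their change in bond order. The blind forecast that the transition state would be central holds: the saddle point is central.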